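The trifluoroacetyl member: `O=C(C(F)(F)F)[C:8]1=[CH:5][CH2:9][CH2:3]1>>O=C(C(F)(F)F)[C:8]([CH:5]=[CH2:9])=[CH2:3]`

The 3,5-difluorophenyl member: `Fc1cc(F)cc([C:8]2=[CH:5][CH2:9][CH2:3]2)c1>>Fc1cc(F)cc([C:8]([CH:5]=[CH2:9])=[CH2:3])c1`

As drawn, from left to right, either reaction is an electrocyclic ring opening of a cyclobutene.

Both reactants are built on one core, a four-membered carbon ring with one double bond inside it. Reading that ring from the labels: C8 is double-bonded to C5, C5 is bonded to C9, C9 is bonded to C3, and C3 is bonded to C8. C5 carries one hydrogen; C9 and C3 are methylene carbons. Both reactions make the same bond changes. C9-C3 breaks and the ring opens. C5-C8 drops to a single bond. C9-C5 rises to a double bond, and so does C8-C3. Nothing forms between atoms that were unbonded: the reacting carbons end as a chain of four, in the sequence C3, C8, C5, C9.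

The one group that changes is the substituent on C8. In the trifluoroacetyl member, C8 carries a ketone carbonyl carbon, and that carbon carries a trifluoromethyl group. In the 3,5-difluorophenyl member, C8 carries a phenyl ring with fluorine on both positions meta to the point of attachment. Either way the group stands directly on a reacting atom, and C8 is bonded to C3, one end of the bond that breaks. The products are open-chain dienes with methylene ends at C3 and C9 and the group on C8, an inner carbon of the diene.

The barriers are told at B3LYP-D3(BJ)/def2-SVP, in the gas phase, all of them; the geometries come from B3LYP-D3(BJ)/def2-SVP for both kinds of energy, the harmonic frequencies from the same level; either member's barrier starts from the reactant at its lowest located minimum; which barrier is the lower is said only for gaps over 1.0 kcal/mol; the free energies are for 298.15 K, each molecule taken as an ideal gas at 1 atm.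

The barriers in electronic energy are 34.1 kcal/mol for the trifluoroacetyl member and 35.5 kcal/mol for the 3,5-difluorophenyl member: the two lie 1.4 kcal/mol apart, and the trifluoroacetyl member has the lower barrier.

In free energy the calculation gives 32.8 kcal/mol for the trifluoroacetyl member and 33.9 kcal/mol for the 3,5-difluorophenyl member, a gap of 1.1 kcal/mol with the trifluoroacetyl member as the lower.

The change from electronic energy to free energy moves the trifluoroacetyl member's barrier by -1.3 kcal/mol and the 3,5-difluorophenyl member's by -1.6 kcal/mol; the gap between the two, counted as the 3,5-difluorophenyl member's barrier less the trifluoroacetyl member's, changes from +1.4 kcal/mol to +1.1 kcal/mol, by 0.3 kcal/mol.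

Among 177 counted pairs that 120 reactions of the class form, 1.7 kcal/mol is the median size of a barrier's move and 0.4 kcal/mol that of a gap's; eight of ten gaps move by 0.7 kcal/mol or less; 110 of the pairs have a gap that is called in electronic energy: in free energy the order is kept in 100 of these, turned round in none and too close to call in 10; the count holds this pair too.

For a further pair of this class, carry the gap over from electronic energy to free energy unchanged and allow 0.7 kcal/mol, which covers eight cases of ten; a barrier by itself moves by 1.7 kcal/mol in the median, at least twice as far as a gap (0.4 kcal/mol); none of these numbers says how accurate the harmonic treatment is.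

For this pair the gap's move is 0.3 kcal/mol: within the 0.7 kcal/mol of eight in ten; the pair's order holds: the trifluoroacetyl member has the lower barrier in electronic energy and in free energy.

How often such an estimate holds was counted on some computed cases of the class; for further cases it may hold less often.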